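Both reactants, `CO[C@@H:6]1[CH:9]=[C:5](c2ccccn2)[C:2]1=O` and `CO[C@H:6]1[CH:9]=[C:5](C(=O)N(C)C)[C:2]1=O`, are cyclobutenones, four-membered rings that carry a ketone carbon and a methoxy-bearing carbon. The ketone carbon is C2, the methoxy group stands on C6, and C5 and C9 make up the ring double bond. The one change is the group on C5: 2-pyridyl in one member, dimethylcarbamoyl in the other. C5 is bonded to C2, so the group sits next to the breaking bond and on an atom whose own two ring bonds change. In the ring opening, C2-C6 breaks, C2-C5 rises to a double bond, C9-C6 rises to a double bond and C5-C9 drops to a single bond, and a vinylketene results with the varied group on C5.

From the structures, a group on C5 that accepts π-density from the developing ketene should stabilize the transition state along with the product. The forecaster reasoned that the carbonyl of the dimethylcarbamoyl group can conjugate directly through the forming ketene. The 2-pyridyl ring was thought to share its π-system reluctantly and to act as a milder acceptor. A twist of the amide group out of plane might trim that effect. The forecaster expected the dimethylcarbamoyl member to have the lower barrier, and it guessed a definite gap between the two members.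

Energies are given in electronic energy at ωB97M-V/def2-TZVP//B3LYP-D3(BJ)/def2-SVP in the gas phase, unless something else is named, and a barrier is counted from the reactant at its lowest located minimum. On the order of the two members, the blind forecast that the dimethylcarbamoyl member would have the lower barrier holds: the barrier in electronic energy above the reactant at its lowest located minimum at ωB97M-V/def2-TZVP//B3LYP-D3(BJ)/def2-SVP in the gas phase for the dimethylcarbamoyl member, 23.5 kcal/mol, is lower than that for the 2-pyridyl member, 25.3 kcal/mol. For the size of the difference, the blind forecast of 2.0 kcal/mol for the gap by which the dimethylcarbamoyl member would lie below the other, both barriers taken in electronic energy above the reactant at its lowest located minimum at ωB97M-V/def2-TZVP//B3LYP-D3(BJ)/def2-SVP in the gas phase, came out 0.2 kcal/mol too large, which counts as a hit. Set side by side, the barrier in electronic energy above the reactant at its lowest located minimum at ωB97M-V/def2-TZVP//B3LYP-D3(BJ)/def2-SVP in the gas phase of the 2-pyridyl member lies 1.8 kcal/mol above that of the dimethylcarbamoyl member.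

For the transition states, the bond orders are of Wiberg's kind, in the IAO basis, at B3LYP-D3(BJ)/def2-SVP. The question for each member is how far C2-C6, the bond that breaks, has gone at the saddle point. The share of its change in bond order that C2-C6 has made at the transition state of the dimethylcarbamoyl member, 53%, and that at the transition state of the 2-pyridyl member, 55%, are about the same. As for the position on the path, the transition state is central in both members. Both paths end at the vinylketene, and on that side of the step the reaction energy in electronic energy between the separate, relaxed molecules of the two sides at ωB97M-V/def2-TZVP//B3LYP-D3(BJ)/def2-SVP in the gas phase for the dimethylcarbamoyl member, -5.4 kcal/mol, is lower than that for the 2-pyridyl member, -3.9 kcal/mol. The two barriers can also be read at the level that supplied the geometries: the barrier in electronic energy above the reactant at its lowest located minimum at B3LYP-D3(BJ)/def2-SVP in the gas phase for the dimethylcarbamoyl member, 20.2 kcal/mol, and that for the 2-pyridyl member, 20.9 kcal/mol, are about the same.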